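The bonds to be made in `[CH:2]#[N+:4][CH2-:5].Fc1cc(F)cc(C[C:7]#[CH:9])c1>>Fc1cc(F)cc(C[C:7]2=[CH:9][CH2:5][N:4]=[CH:2]2)c1` are C2-C7 and C5-C9, and both are new on the product side. As drawn, from left to right, this step is a 1,3-dipolar cycloaddition of a nitrile ylide to an alkyne.

The ylide is a chain of three heavy atoms. C2 carries one hydrogen and is triply bonded to N4, which bears the formal positive charge, and N4-C5 links that nitrogen to C5, a methylene end with the formal negative charge. The alkyne is a terminal one: C9 carries one hydrogen and is triply bonded to C7, and C7 carries a methylene group that links it to a phenyl ring with two fluorine atoms, each meta to that link. As drawn, the new bonds pair C2 with the substituted alkyne carbon, C7, and C5 with the terminal one, C9. No bond between two atoms is lost outright: C7-C9, triple in the alkyne, is a double bond in the product, and C2 and N4, triply bonded in the ylide, are doubly bonded there. The product is a neutral five-membered ring of C2, N4, C5, C9 and C7, with the methylene-linked difluorophenyl group on C7 and two hydrogens on C5.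

Reaction energies are differences between the separate, relaxed molecules of the two sides; electronic energies in the gas phase are used throughout; only the level of the energy changes: the geometries are those of B3LYP-D3(BJ)/def2-SVP. This step's reaction energy reads -92.8 kcal/mol at B3LYP-D3(BJ)/def2-SVP and -95.4 kcal/mol at ωB97M-V/def2-TZVP; that is a shift of -2.6 kcal/mol. For this class (296 counted steps), shifts run from -4.5 kcal/mol to -2.2 kcal/mol in eight cases of ten, with a median of -2.9 kcal/mol; this step is among those counted and lies inside that span. Given a further step of the class, take 2.9 kcal/mol off its reaction energy at B3LYP-D3(BJ)/def2-SVP to estimate the one at ωB97M-V/def2-TZVP, give or take 1.6 kcal/mol, that span's farthest reach from its median; the margin is on the shift between the two levels alone, not on how accurate either level is. On this step: -92.8 kcal/mol less 2.9 kcal/mol gives -95.7 kcal/mol, against -95.4 kcal/mol at ωB97M-V/def2-TZVP, 0.3 kcal/mol away, inside the margin.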